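As drawn, the step `O=[C:5]1[CH:9]=[C:1](c2ccccc2)[CH2:7]1>>O=[C:5]=[CH:9][C:1](c1ccccc1)=[CH2:7]` places a phenyl group on C1 and a carbonyl oxygen on C5, and these are the two substituents other than hydrogen on the four-membered ring. As drawn, from left to right, this step is an electrocyclic ring opening of a cyclobutenone to a vinylketene. The ring of the reactant runs C5, C9, C1, C7 and back to C5. C5 is the carbonyl carbon, bonded within the ring to C9 and to C7. C9 carries one hydrogen and is joined by the sole carbon-carbon double bond of the ring to C1. C1 bears the phenyl group and has the methylene carbon C7 as its other ring neighbour. C7 carries two hydrogens, and its two ring bonds, to C1 and to C5, are drawn single. The phenyl group thus sits directly on one end of the ring double bond, and the carbonyl carbon is attached to the other end. The methylene carbon links the phenyl-bearing carbon to the carbonyl carbon. Both structures contain the same atoms, and one ring bond is lost between them. C5-C7 breaks, which opens the ring between the carbonyl carbon and the methylene carbon. C5-C9 rises to a double bond. C1-C7 rises to a double bond. C9-C1 drops to a single bond. The carbon-oxygen double bond and the phenyl ring are drawn alike on both sides, and the bonds to hydrogen stay as drawn. The product is an open chain in which C5 is a ketene carbon, doubly bonded to both the oxygen and C9, and C1 bears the phenyl group and a terminal methylene, C7. Electronic energies in the gas phase, barriers from the reactant at its lowest located minimum; both levels on geometries from B3LYP-D3(BJ)/def2-SVP. At M06-2X/def2-TZVP this step's barrier is 27.4 kcal/mol, at ωB97M-V/def2-TZVP 27.8 kcal/mol: a move by +0.4 kcal/mol. The 578 steps of its class computed alike show +0.8 kcal/mol in the median for that change, eight of ten between +0.4 kcal/mol and +1.2 kcal/mol: this step lies at the lower edge of that span. A next step of this class computed alike: its barrier at M06-2X/def2-TZVP plus the class's median, give or take 0.4 kcal/mol, is what to expect at ωB97M-V/def2-TZVP: it held in eight of ten or more of these steps. On this step itself 27.4 kcal/mol with the median added gives 28.2 kcal/mol, 0.4 kcal/mol from the 27.8 kcal/mol at ωB97M-V/def2-TZVP: within that allowance.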